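The alkene `[CH2:1]=[C:4](C)C#N` carries a methyl group and a cyano group on C4, while C1 is a plain methylene end. The peracid `C[C:10](=[O:9])[O:6][OH:2]` has an acetyl carbon, C10, bonded to the carbonyl oxygen O9 and to O6. O6 is bonded to O2, and O2 bears H2.

What has to change to reach `C[C@@]1(C#N)CO1` and `CC(=O)O`? With labels the step is `C[C:4](C#N)=[CH2:1].C[C:10](=[O:9])[O:6][OH:2]>>C[C@@:4]1(C#N)[CH2:1][O:2]1.C[C:10]([OH:9])=[O:6]`. O2 ends up bonded to both alkene carbons: C1-O2 forms and C4-O2 forms, which closes a three-membered ring in the product. The peroxide bond O2-O6 breaks. O2-H2 breaks and H2-O9 forms, so the hydrogen ends up on the former carbonyl oxygen. C1-C4 drops to a single bond. In the acid, O6-C10 rises to a double bond and C10-O9 drops to a single bond, so the two oxygens on C10 swap their roles.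

All of this is drawn as one step with one saddle point. The saddle point and the minima on both sides were optimised at B3LYP-D3(BJ)/def2-SVP in the gas phase; every other level named below is a single point on those geometries.

How high is the barrier, and how does the number differ from one level to another? A convention comes before any number: energies are given in electronic energy at B3LYP-D3(BJ)/def2-SVP in the gas phase, unless something else is named, and a barrier is counted from the separated molecules.

At the geometry's own level, the calculation finds a barrier in electronic energy above the separated molecules at B3LYP-D3(BJ)/def2-SVP in the gas phase that comes to 16.0 kcal/mol.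

What do the other levels give for the same step? Taken one functional after another and one basis set after another, the answer is this: with the saddle point and the minima on both sides kept as optimised at B3LYP-D3(BJ)/def2-SVP, the barrier in electronic energy above the separated molecules in the gas phase comes to 16.0 kcal/mol at B3LYP-D3(BJ)/def2-SVP, 17.9 kcal/mol at B3LYP-D3(BJ)/def2-TZVP, 32.5 kcal/mol at M06-2X/def2-TZVP, 19.3 kcal/mol at PBE0-D3(BJ)/def2-SVP, 21.0 kcal/mol at PBE0-D3(BJ)/def2-TZVP and 29.6 kcal/mol at ωB97M-V/def2-TZVP.

What does the step release? The optimisation level yields a reaction energy of -43.7 kcal/mol in electronic energy between the separate, relaxed molecules of the two sides at B3LYP-D3(BJ)/def2-SVP in the gas phase. Next stands a reaction energy of -41.1 kcal/mol in electronic energy between the separate, relaxed molecules of the two sides at B3LYP-D3(BJ)/def2-TZVP//B3LYP-D3(BJ)/def2-SVP in the gas phase. The third level has a reaction energy of -49.2 kcal/mol in electronic energy between the separate, relaxed molecules of the two sides at M06-2X/def2-TZVP//B3LYP-D3(BJ)/def2-SVP in the gas phase. Then come a reaction energy of -48.9 kcal/mol in electronic energy between the separate, relaxed molecules of the two sides at PBE0-D3(BJ)/def2-SVP//B3LYP-D3(BJ)/def2-SVP in the gas phase and a reaction energy of -46.4 kcal/mol in electronic energy between the separate, relaxed molecules of the two sides at PBE0-D3(BJ)/def2-TZVP//B3LYP-D3(BJ)/def2-SVP in the gas phase. The list closes with a reaction energy of -46.2 kcal/mol in electronic energy between the separate, relaxed molecules of the two sides at ωB97M-V/def2-TZVP//B3LYP-D3(BJ)/def2-SVP in the gas phase.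

What remains is the distance of each barrier from that of the geometry's own level, in the same order of levels. In electronic energy in the gas phase, the change from B3LYP-D3(BJ)/def2-SVP to B3LYP-D3(BJ)/def2-TZVP//B3LYP-D3(BJ)/def2-SVP raises the barrier, counted from the separated molecules, by 1.9 kcal/mol.

In electronic energy in the gas phase, the change from B3LYP-D3(BJ)/def2-SVP to M06-2X/def2-TZVP//B3LYP-D3(BJ)/def2-SVP raises the barrier, counted from the separated molecules, by 16.5 kcal/mol.

In electronic energy in the gas phase, the change from B3LYP-D3(BJ)/def2-SVP to PBE0-D3(BJ)/def2-SVP//B3LYP-D3(BJ)/def2-SVP raises the barrier, counted from the separated molecules, by 3.3 kcal/mol.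

In electronic energy in the gas phase, the change from B3LYP-D3(BJ)/def2-SVP to PBE0-D3(BJ)/def2-TZVP//B3LYP-D3(BJ)/def2-SVP raises the barrier, counted from the separated molecules, by 4.9 kcal/mol.

In electronic energy in the gas phase, the change from B3LYP-D3(BJ)/def2-SVP to ωB97M-V/def2-TZVP//B3LYP-D3(BJ)/def2-SVP raises the barrier, counted from the separated molecules, by 13.5 kcal/mol.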